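The groups around the reacting atoms can be read from the drawing: `N#CC/[CH:6]=[S+:9]/[O-:8].C[C:3]#[C:1]Br>>C[C:3]1=[C:1](Br)[C@H:6](CC#N)[S:9][O:8]1`. C6 carries a hydrogen and the cyanomethyl group and is double-bonded to S9. S9 carries the positive formal charge and O8 the negative one. On the other partner, C1 bears the bromine and C3 the methyl group, and a triple bond joins the two. As drawn, from left to right, this step is a 1,3-dipolar cycloaddition of a sulfine (a thiocarbonyl oxide) to an alkyne. C6-C1 forms and O8-C3 forms, and a ring of five atoms closes through C6, C1, C3, O8 and S9. In the product C6-S9 is a single bond, C1-C3 is a double bond, and the formal charges are gone.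

The forecaster reasoned that the cyanomethyl group on C6 and the bromine on C1 should make this pairing of ends the easier one. The forecaster judged alkynes stiffer and less polarizable partners than alkenes, and it judged sulfines only moderately reactive dipoles. From these points a genuine barrier was expected. The forecaster reasoned that trading pi bonds for sigma bonds should run strongly downhill. It expected the weak sulfur-oxygen single bond of the ring to temper the gain, and it expected the dipole to give up its charge-separated stabilization only in part.

Unless something else is named, an energy here is an electronic energy at ωB97M-V/def2-TZVP on geometries from B3LYP-D3(BJ)/def2-SVP in the gas phase, and a barrier is counted from the separated molecules. On that footing the calculation gives an 18.8 kcal/mol barrier in electronic energy above the separated molecules at ωB97M-V/def2-TZVP//B3LYP-D3(BJ)/def2-SVP in the gas phase. The blind forecast of 22.0 kcal/mol for the barrier in electronic energy above the separated molecules at ωB97M-V/def2-TZVP//B3LYP-D3(BJ)/def2-SVP in the gas phase was 3.2 kcal/mol too high.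

Including zero-point energy leads to a 19.7 kcal/mol barrier in electronic energy with zero-point energy above the separated molecules at ωB97M-V/def2-TZVP//B3LYP-D3(BJ)/def2-SVP in the gas phase. Going from electronic energy to electronic energy with zero-point energy at B3LYP-D3(BJ)/def2-SVP in the gas phase moves the barrier, counted from the separated molecules, by 0.9 kcal/mol, which counts as about the same. The enthalpy of activation is the enthalpy difference between the saddle point and the starting point, which adds thermal energy and a pressure-volume term to the electronic and zero-point energies. For this step it comes out as a 19.2 kcal/mol barrier in enthalpy above the separated molecules at ωB97M-V/def2-TZVP//B3LYP-D3(BJ)/def2-SVP in the gas phase. Going from electronic energy to enthalpy at B3LYP-D3(BJ)/def2-SVP in the gas phase moves the barrier, counted from the separated molecules, by 0.4 kcal/mol, which counts as about the same. The harmonic treatment of free energy yields a 31.4 kcal/mol barrier in free energy (harmonic, 1 atm) above the separated molecules at ωB97M-V/def2-TZVP//B3LYP-D3(BJ)/def2-SVP in the gas phase. Going from electronic energy to free energy (harmonic, 1 atm) at B3LYP-D3(BJ)/def2-SVP in the gas phase raises the barrier, counted from the separated molecules, by 12.6 kcal/mol. Treating the low modes after Grimme yields a 32.1 kcal/mol barrier in free energy (low modes after Grimme, 1 atm) above the separated molecules at ωB97M-V/def2-TZVP//B3LYP-D3(BJ)/def2-SVP in the gas phase. The standard state is the remaining variable, and it brings a 29.5 kcal/mol barrier in free energy (harmonic, 1 M) above the separated molecules at ωB97M-V/def2-TZVP//B3LYP-D3(BJ)/def2-SVP in the gas phase alongside a 30.2 kcal/mol barrier in free energy (low modes after Grimme, 1 M) above the separated molecules at ωB97M-V/def2-TZVP//B3LYP-D3(BJ)/def2-SVP in the gas phase.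

Up to here every count began at the separated molecules. The two partners also form a complex at the reactant end of the path, and from that minimum the step has a 24.3 kcal/mol barrier in electronic energy above the complex of the two partners at ωB97M-V/def2-TZVP//B3LYP-D3(BJ)/def2-SVP in the gas phase. The same minimum serves as the zero for a 26.3 kcal/mol barrier in free energy (low modes after Grimme, 1 atm) above the complex of the two partners at ωB97M-V/def2-TZVP//B3LYP-D3(BJ)/def2-SVP in the gas phase. Counted from the complex of the two partners the barrier in electronic energy at B3LYP-D3(BJ)/def2-SVP in the gas phase is 8.5 kcal/mol higher than counted from the separated molecules. Keep basis-set superposition in mind: with a double-zeta basis, partners that sit close use each other's basis functions, so the complex and the saddle point both come out a few kcal/mol too low relative to the separated molecules.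

The path ends on a reaction energy in electronic energy between the minima at the two ends of the path at ωB97M-V/def2-TZVP//B3LYP-D3(BJ)/def2-SVP in the gas phase that comes to -56.5 kcal/mol. It also carries a reaction energy in electronic energy between the minima at the two ends of the path at B3LYP-D3(BJ)/def2-SVP in the gas phase that comes to -65.1 kcal/mol. The two sides show a reaction energy in electronic energy between the separate, relaxed molecules of the two sides at ωB97M-V/def2-TZVP//B3LYP-D3(BJ)/def2-SVP in the gas phase that comes to -62.0 kcal/mol. The blind forecast of -30.0 kcal/mol for the reaction energy in electronic energy between the separate, relaxed molecules of the two sides at ωB97M-V/def2-TZVP//B3LYP-D3(BJ)/def2-SVP in the gas phase was 32.0 kcal/mol too high.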